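`C[C:10](=[O:6])[C:9](C1CCCC1)=[C:8]=[O:4].C[CH:1]=[O:5]>>C[C:10]1=[C:9](C2CCCC2)[C:8](=[O:4])[O:5][C@@H:1](C)[O:6]1` and `C[C:10](=[O:6])[C:9](c1ccco1)=[C:8]=[O:4].C[CH:1]=[O:5]>>C[C:10]1=[C:9](c2ccco2)[C:8](=[O:4])[O:5][C@H:1](C)[O:6]1`.

The pair shown is made of two reactions of a single class: from left to right as drawn, a [4+2] cycloaddition of an alpha-oxoketene with a carbonyl compound to a 1,3-dioxin-4-one each time.

The single change: C9 carries a cyclopentyl ring in the cyclopentyl member and a 2-furyl ring in the 2-furyl member. The rest of these notes covers both reactions. Left-hand side, two molecules. One is the alpha-oxoketene, with C9 double-bonded to C8, C8 double-bonded to O4, and C9 also bonded to the acetyl carbon C10, whose carbonyl oxygen is O6. The other is acetaldehyde, with C1 double-bonded to O5. Right-hand side, one molecule: a six-membered ring holding two ring oxygens, with a methyl group on each of two ring carbons and one carbonyl oxygen outside the ring. New on the right are two bonds: O6-C1 forms, and C8-O5 forms. C10-C9 rises to a double bond. O6-C10 drops to a single bond, C9-C8 drops to a single bond, and C1-O5 drops to a single bond. The changed group sits directly on C9 on both sides, and C9 is an atom whose bonds change. C9 is no end of a new bond, but it is next to C8, one end of C8-O5. O6, an end of O6-C1, lies two bonds off from C9.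

Neither the kind of energy nor the medium changes: each number is an electronic reaction energy in the gas phase; for both members the reaction energy is taken between the separate, relaxed molecules of the two sides, right-hand side less left-hand side; lower means more negative or less positive, and a lower member is named only where the two differ by more than 1.0 kcal/mol; structures are not part of the comparison: reactants and products are those optimised at B3LYP-D3(BJ)/def2-SVP for both levels.

At B3LYP-D3(BJ)/def2-SVP, -34.4 kcal/mol is computed as the reaction energy of the cyclopentyl member, -36.6 kcal/mol as that of the 2-furyl member: the 2-furyl member is lower in reaction energy by 2.2 kcal/mol.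

At B3LYP-D3(BJ)/def2-TZVP the reaction energy of the cyclopentyl member is -26.4 kcal/mol and that of the 2-furyl member -28.4 kcal/mol: a difference of 2.0 kcal/mol, and the 2-furyl member lies lower.

The difference, the 2-furyl member's reaction energy less the cyclopentyl member's, is what a formal exchange would cost or give: the 2-furyl member's reaction forwards together with the cyclopentyl member's backwards.

The shifts from B3LYP-D3(BJ)/def2-SVP to B3LYP-D3(BJ)/def2-TZVP are +8.0 kcal/mol (the cyclopentyl member) and +8.2 kcal/mol (the 2-furyl member); the difference reads -2.2 kcal/mol at B3LYP-D3(BJ)/def2-SVP and -2.0 kcal/mol at B3LYP-D3(BJ)/def2-TZVP and so changes by 0.2 kcal/mol.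

For this class the count runs over 824 pairs, which draw on 468 reactions: a reaction energy shifts by 7.5 kcal/mol in the median, a difference by 0.5 kcal/mol (sizes only); eight in ten differences change by 1.0 kcal/mol at most; a lower member can be named at B3LYP-D3(BJ)/def2-SVP in 551 pairs: at B3LYP-D3(BJ)/def2-TZVP the same member is lower in 502, the other in none, and the call is too close in 49; this pair was itself counted.

In the case of one more pair from this class, take the difference at B3LYP-D3(BJ)/def2-TZVP to be its value at B3LYP-D3(BJ)/def2-SVP: within 1.0 kcal/mol of that value eight times out of ten; in 502 of the 551 ranked pairs the lower member stays the same; for a single reaction energy the median shift is 7.5 kcal/mol, two times the difference's 0.5 kcal/mol or more; the accuracy of either level is not what these counts test.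

Held against that rule, this pair's difference changes by 0.2 kcal/mol, within the rule's 1.0 kcal/mol; the 2-furyl member stays the lower member, at B3LYP-D3(BJ)/def2-SVP and at B3LYP-D3(BJ)/def2-TZVP.

How often such an estimate holds was counted on some computed cases of the class; for further cases it may hold less often.

For steps of this kind the more reliable ωB97M-V/def2-TZVP puts the reaction energy about 6 kcal/mol lower than B3LYP-D3(BJ)/def2-TZVP does.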